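Which bonds have to be made and broken in `FC(F)(F)OC[C:4]#[CH:5].Cl[B:3](Cl)[Cl:2]>>FC(F)(F)OC/[C:4](=[CH:5]/[B:3](Cl)Cl)[Cl:2]`, and how high is the barrier of that step?

The bonds to make are C5-B3 and C4-Cl2, and the bond to break is B3-Cl2. The step drawn here, read from left to right, is a haloboration of an alkyne, boron and the halogen adding to one side over four centres. The first molecule is a terminal alkyne: C5 carries a single hydrogen, and C4 carries a methylene group. An oxygen atom links that methylene group to a trifluoromethyl group, whose carbon bears three fluorine atoms. The second molecule is boron trichloride, in which B3 carries three chlorine atoms, Cl2 among them. Neither molecule has a formal charge. Boron attaches at the hydrogen-bearing end of the alkyne, C5, and the chlorine atom Cl2 attaches at the end that carries the methylene group, C4. The triple bond C5-C4 becomes a double bond. In the product, C5 bears its hydrogen and a boron atom with two chlorine atoms, C4 bears Cl2 and the methylene group, and as drawn B3 and Cl2 stand on the same side of the double bond.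

B3LYP-D3(BJ)/def2-SVP for energies, geometries and harmonic frequencies alike, ideal gases at 298.15 K and 1 atm each; in this class two molecules meet at the saddle point, and barriers count from the separated molecules. A Gibbs free energy of activation adds to the electronic barrier the changes in zero-point energy, thermal enthalpy and, times minus the temperature, entropy. The electronic barrier of this step, 13.9 kcal/mol, becomes 25.8 kcal/mol in free energy: the correction amounts to +11.9 kcal/mol. The entropy term alone comes to +11.9 kcal/mol: at the saddle point two molecules move as one unit, and free motion has turned into vibration. In the 59 steps counted for this class the median correction is +12.3 kcal/mol, four in five from +10.4 kcal/mol to +13.9 kcal/mol; this step's correction lies inside that range. To estimate a further step of this class, add 12.3 kcal/mol to its electronic barrier and expect to be within 1.9 kcal/mol, as for at least four in five counted steps. Here: 13.9 kcal/mol plus 12.3 kcal/mol makes 26.2 kcal/mol, against 25.8 kcal/mol computed: 0.4 kcal/mol apart, inside the margin.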